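`FC(F)(F)[C:1]([O:7][C@H:8](C1OCCO1)[CH:4]=[CH2:3])=[NH:9]`

The bonds change in a ring of six reacting atoms, a chair at the saddle point: N9, C1, O7, C8, C4 and C3, in the step drawn as `FC(F)(F)[C:1]([O:7][C@H:8](C1OCCO1)[CH:4]=[CH2:3])=[NH:9]>>FC(F)(F)[C:1](=[O:7])[NH:9][CH2:3]/[CH:4]=[CH:8]\C1OCCO1`.

What can be read from the structures before any energy is asked for? On the left, O7 links C1 to C8, and C1 carries the trifluoromethyl group and a double bond to N9. C8 carries a five-membered ring with two oxygen atoms, and it also carries C4, which is joined to C3 by a double bond. On the right, N9-C3 is a new bond and O7-C8 is lost. C1-O7 rises to a double bond, and so does C8-C4. N9-C1 drops to a single bond, and so does C4-C3. The step drawn here, read from left to right, is a [3,3]-sigmatropic rearrangement of an allylic imidate to an amide (the Overman type).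

Two questions remain open. How high is the saddle point, and how much of that height belongs to the level of theory? The saddle point and the minima on both sides were optimised at B3LYP-D3(BJ)/def2-SVP, and every other level named below is a single point on those geometries. The level is B3LYP-D3(BJ)/def2-SVP in the gas phase and the energies are given in electronic energy, unless something else is named; a barrier is counted from the reactant at its lowest located minimum.

Take the shifts before the heights. What does the step to the first of the other levels do? In electronic energy in the gas phase, the change from B3LYP-D3(BJ)/def2-SVP to M06-2X/6-311+G(d,p)//B3LYP-D3(BJ)/def2-SVP raises the barrier, counted from the reactant at its lowest located minimum, by 6.6 kcal/mol. What of the next level, which differs from that one in its basis set alone? In electronic energy in the gas phase, the change from B3LYP-D3(BJ)/def2-SVP to M06-2X/def2-TZVP//B3LYP-D3(BJ)/def2-SVP raises the barrier, counted from the reactant at its lowest located minimum, by 8.3 kcal/mol. And the last level, another functional on the first basis set? In electronic energy in the gas phase, the change from B3LYP-D3(BJ)/def2-SVP to ωB97X-D/6-311+G(d,p)//B3LYP-D3(BJ)/def2-SVP raises the barrier, counted from the reactant at its lowest located minimum, by 5.8 kcal/mol.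

What heights do these shifts belong to? The starting figure is a barrier of 33.9 kcal/mol in electronic energy above the reactant at its lowest located minimum at B3LYP-D3(BJ)/def2-SVP in the gas phase. The first single point comes out with a barrier of 40.6 kcal/mol in electronic energy above the reactant at its lowest located minimum at M06-2X/6-311+G(d,p)//B3LYP-D3(BJ)/def2-SVP in the gas phase. The second comes out with a barrier of 42.2 kcal/mol in electronic energy above the reactant at its lowest located minimum at M06-2X/def2-TZVP//B3LYP-D3(BJ)/def2-SVP in the gas phase. The third comes out with a barrier of 39.7 kcal/mol in electronic energy above the reactant at its lowest located minimum at ωB97X-D/6-311+G(d,p)//B3LYP-D3(BJ)/def2-SVP in the gas phase.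

One question concerns the two ends of the step: what separates the amide from the imidate, level by level? The starting figure here is a -18.8 kcal/mol reaction energy in electronic energy between the separate, relaxed molecules of the two sides at B3LYP-D3(BJ)/def2-SVP in the gas phase. The first single point yields a -16.2 kcal/mol reaction energy in electronic energy between the separate, relaxed molecules of the two sides at M06-2X/6-311+G(d,p)//B3LYP-D3(BJ)/def2-SVP in the gas phase. The second yields a -15.1 kcal/mol reaction energy in electronic energy between the separate, relaxed molecules of the two sides at M06-2X/def2-TZVP//B3LYP-D3(BJ)/def2-SVP in the gas phase. The third yields a -18.4 kcal/mol reaction energy in electronic energy between the separate, relaxed molecules of the two sides at ωB97X-D/6-311+G(d,p)//B3LYP-D3(BJ)/def2-SVP in the gas phase.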